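We begin with the ring of five atoms in which the bonds change, and we write the reaction down: `CC[CH:6]=[N+:4]=[N-:9].CC[C:7](C)=[S:5]>>CC[C@@H:6]1[N:4]=[N:9][C@:7](C)(CC)[S:5]1`. C6, N4 and N9 come from the diazo compound `CC[CH:6]=[N+:4]=[N-:9]`; C7 and S5 come from the thiocarbonyl compound `CC[C:7](C)=[S:5]`. As drawn, from left to right, this step is a 1,3-dipolar cycloaddition of a diazo compound to a thiocarbonyl group. C6-S5 forms and N9-C7 forms, so two new bonds close the ring. C6-N4 drops to a single bond, and S5-C7 drops to a single bond. In the product `CC[C@@H:6]1[N:4]=[N:9][C@:7](C)(CC)[S:5]1` the ring runs C6, N4, N9, C7, S5 and back to C6.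

How high is the saddle point on the way there? And once we have a number for it, what happens to that number when we change the zero, or the kind of energy?

Before we quote anything, we fix the convention: unless something else is named, an energy here is an electronic energy at ωB97M-V/def2-TZVP on geometries from B3LYP-D3(BJ)/def2-SVP in the gas phase, and a barrier is counted from the separated molecules. On that footing the calculation gives a 1.9 kcal/mol barrier in electronic energy above the separated molecules at ωB97M-V/def2-TZVP//B3LYP-D3(BJ)/def2-SVP in the gas phase. Now we keep the saddle point and change the zero, which gives us a 6.7 kcal/mol barrier in electronic energy above the complex of the two partners at ωB97M-V/def2-TZVP//B3LYP-D3(BJ)/def2-SVP in the gas phase.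

Next we walk through the kinds of energy, term by term. Zero-point energy is the vibrational energy that a molecule keeps even in its lowest quantum state. With that term in place we have a 3.2 kcal/mol barrier in electronic energy with zero-point energy above the separated molecules at ωB97M-V/def2-TZVP//B3LYP-D3(BJ)/def2-SVP in the gas phase. Seen as a shift, going from electronic energy to electronic energy with zero-point energy at B3LYP-D3(BJ)/def2-SVP in the gas phase raises the barrier, counted from the separated molecules, by 1.3 kcal/mol. Enthalpy comes next, with a 2.7 kcal/mol barrier in enthalpy above the separated molecules at ωB97M-V/def2-TZVP//B3LYP-D3(BJ)/def2-SVP in the gas phase. Going from electronic energy to enthalpy at B3LYP-D3(BJ)/def2-SVP in the gas phase moves the barrier, counted from the separated molecules, by 0.8 kcal/mol, which counts as about the same. Free energy brings us a 16.5 kcal/mol barrier in free energy (harmonic, 1 atm) above the separated molecules at ωB97M-V/def2-TZVP//B3LYP-D3(BJ)/def2-SVP in the gas phase. Going from electronic energy to free energy (harmonic, 1 atm) at B3LYP-D3(BJ)/def2-SVP in the gas phase raises the barrier, counted from the separated molecules, by 14.6 kcal/mol. Next comes the treatment of low modes, where we arrive at a 16.7 kcal/mol barrier in free energy (low modes after Grimme, 1 atm) above the separated molecules at ωB97M-V/def2-TZVP//B3LYP-D3(BJ)/def2-SVP in the gas phase. Going from electronic energy to free energy (low modes after Grimme, 1 atm) at B3LYP-D3(BJ)/def2-SVP in the gas phase raises the barrier, counted from the separated molecules, by 14.8 kcal/mol. The standard state is the last setting, and there we have a 14.6 kcal/mol barrier in free energy (harmonic, 1 M) above the separated molecules at ωB97M-V/def2-TZVP//B3LYP-D3(BJ)/def2-SVP in the gas phase. Going from electronic energy to free energy (harmonic, 1 M) at B3LYP-D3(BJ)/def2-SVP in the gas phase raises the barrier, counted from the separated molecules, by 12.7 kcal/mol. With the low modes treated as well, we stand at a 14.8 kcal/mol barrier in free energy (low modes after Grimme, 1 M) above the separated molecules at ωB97M-V/def2-TZVP//B3LYP-D3(BJ)/def2-SVP in the gas phase. Going from electronic energy to free energy (low modes after Grimme, 1 M) at B3LYP-D3(BJ)/def2-SVP in the gas phase raises the barrier, counted from the separated molecules, by 12.9 kcal/mol.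

Where does the step lead? The step has a reaction energy of -34.5 kcal/mol in electronic energy between the minima at the two ends of the path at ωB97M-V/def2-TZVP//B3LYP-D3(BJ)/def2-SVP in the gas phase. The step also has a reaction energy of -26.9 kcal/mol in electronic energy between the minima at the two ends of the path at B3LYP-D3(BJ)/def2-SVP in the gas phase.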